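Reading the drawn step, `C[C:5]([CH3:1])=[CH:10][C-:2](C)[N+:3]#[C:7]c1cc(F)cc(F)c1>>C[C:5](=[CH2:1])/[CH:10]=[C:2](C)\[N:3]=[CH:7]\c1cc(F)cc(F)c1`, C1 is the carbon of a methyl group on C5, and it carries H1. C5 also bears a second methyl group and is double-bonded to C10. C2 bears a third methyl group, stands between C10 and N3, and has the formal negative charge, while N3 has the formal positive one. C7, bonded to N3, carries a phenyl ring with two fluorine atoms.

The step drawn here, read from left to right, is a [1,6] shift of hydrogen from a methyl group, cis to the dipole on the far carbon of the vinyl group, to the nitrile carbon of a C-vinyl nitrile ylide, giving a 2-azatriene.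

Which bonds must change? The H1-C7 bond forms and the H1-C1 bond breaks. In the drawing, C1-C5 rises to a double bond, C10-C2 rises to a double bond, C5-C10 drops to a single bond, and N3-C7 drops from a triple to a double bond.

Where do the structures come from? The saddle point and the minima on both sides were optimised at B3LYP-D3(BJ)/def2-SVP, and every other level here is a single point on those geometries.

How high is the step at the geometry's own level? Unless something else is named, barriers are counted from the reactant at its lowest located minimum and given in electronic energy, in the gas phase, at B3LYP-D3(BJ)/def2-SVP. For the shift of H1 the calculation gives a 10.4 kcal/mol barrier in electronic energy above the reactant at its lowest located minimum at B3LYP-D3(BJ)/def2-SVP in the gas phase. Between the two ends of the step stands a reaction energy that comes to -25.5 kcal/mol in electronic energy between the reactant and the product, each at its lowest located minimum at B3LYP-D3(BJ)/def2-SVP in the gas phase.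

What comes out when the functional stays and the basis set is exchanged? This single point yields a 10.8 kcal/mol barrier in electronic energy above the reactant at its lowest located minimum at B3LYP-D3(BJ)/6-31G(d)//B3LYP-D3(BJ)/def2-SVP in the gas phase. For the two ends it yields a reaction energy that comes to -26.5 kcal/mol in electronic energy between the reactant and the product, each at its lowest located minimum at B3LYP-D3(BJ)/6-31G(d)//B3LYP-D3(BJ)/def2-SVP in the gas phase. From B3LYP-D3(BJ)/def2-SVP to B3LYP-D3(BJ)/6-31G(d)//B3LYP-D3(BJ)/def2-SVP the barrier, counted from the reactant at its lowest located minimum, moves by 0.4 kcal/mol: the two values count as about the same; both barriers are in electronic energy in the gas phase.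

What do two other functionals give on the basis set of the geometry's own level? One of them yields an 8.8 kcal/mol barrier in electronic energy above the reactant at its lowest located minimum at PBE0-D3(BJ)/def2-SVP//B3LYP-D3(BJ)/def2-SVP in the gas phase. For the two ends it yields a reaction energy that comes to -25.2 kcal/mol in electronic energy between the reactant and the product, each at its lowest located minimum at PBE0-D3(BJ)/def2-SVP//B3LYP-D3(BJ)/def2-SVP in the gas phase. From B3LYP-D3(BJ)/def2-SVP to PBE0-D3(BJ)/def2-SVP//B3LYP-D3(BJ)/def2-SVP the barrier, counted from the reactant at its lowest located minimum, falls by 1.6 kcal/mol; both barriers are in electronic energy in the gas phase.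

The other one delivers a 12.1 kcal/mol barrier in electronic energy above the reactant at its lowest located minimum at ωB97X-D/def2-SVP//B3LYP-D3(BJ)/def2-SVP in the gas phase. Its value for the two ends is a reaction energy that comes to -25.0 kcal/mol in electronic energy between the reactant and the product, each at its lowest located minimum at ωB97X-D/def2-SVP//B3LYP-D3(BJ)/def2-SVP in the gas phase. From B3LYP-D3(BJ)/def2-SVP to ωB97X-D/def2-SVP//B3LYP-D3(BJ)/def2-SVP the barrier, counted from the reactant at its lowest located minimum, rises by 1.7 kcal/mol; both barriers are in electronic energy in the gas phase.

What remains is the level that exchanges functional and basis set at once. That single point yields a 14.7 kcal/mol barrier in electronic energy above the reactant at its lowest located minimum at M06-2X/6-311+G(d,p)//B3LYP-D3(BJ)/def2-SVP in the gas phase. For the two ends it yields a reaction energy that comes to -27.1 kcal/mol in electronic energy between the reactant and the product, each at its lowest located minimum at M06-2X/6-311+G(d,p)//B3LYP-D3(BJ)/def2-SVP in the gas phase. From B3LYP-D3(BJ)/def2-SVP to M06-2X/6-311+G(d,p)//B3LYP-D3(BJ)/def2-SVP the barrier, counted from the reactant at its lowest located minimum, rises by 4.3 kcal/mol; both barriers are in electronic energy in the gas phase.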